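The groups around the reacting atoms can be read straight off the two drawn structures. In ethylketene, `CCC=[C:3]=[O:8]`, C3 carries a double bond to O8 and a second double bond to the end carbon of the molecule, and that end carbon bears one ethyl group and one hydrogen. In ethylmethylketene, `CC[C:5](C)=[C:7]=O`, the end carbon C5 bears a methyl group and an ethyl group and carries no hydrogen. Its double bond runs to C7, which holds a doubly bonded oxygen of its own. The reacting atoms are thus C3 and O8 of ethylketene and C5 and C7 of ethylmethylketene.

The two molecules join to give `CC/C=[C:3]1\[O:8][C:7](=O)[C@@:5]1(C)CC`. C5-C3 forms, linking the disubstituted end carbon of ethylmethylketene to the central carbon of ethylketene. C7-O8 forms, linking the central carbon of ethylmethylketene to the oxygen of ethylketene. C5-C7 drops to a single bond, and C3-O8 drops to a single bond. The ring of the product has four members: three carbons and one oxygen.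

Each group can now be traced into that ring. C5 is a ring carbon bonded to C3 and C7, and it still bears its methyl and ethyl groups, which makes it a quaternary stereocentre as drawn. C7 stands between C5 and O8 and keeps its oxygen outside the ring as a carbonyl group. O8 is the ring oxygen, bonded to C3 and C7. C3 keeps its double bond to the former end carbon of ethylketene, which now lies outside the ring and still bears its ethyl group and its hydrogen.

A card of this reaction's class is counted over 30 reactions that we have computed ourselves, each with a path that joins its two ends; each is, as drawn, a [2+2] cycloaddition of two ketenes to a 4-alkylidene beta-lactone (the diketene type); all of them pair ketene or a monosubstituted ketene with a disubstituted ketene, come from parent structures in which the group on the end carbon of one ketene and the second group, beside methyl, on the end carbon of the other are varied, and have 11 to 14 non-hydrogen atoms in all. A barrier counts from the separated molecules; all energies are electronic, at ωB97M-V/def2-TZVP//B3LYP-D3(BJ)/def2-SVP in the gas phase. On the card the middle eight tenths of the barriers run from 10.9 kcal/mol to 21.1 kcal/mol, around a median of 16.6 kcal/mol. With each member left out in turn, the median of the others misses its barrier by 3.7 kcal/mol on the mean and comes within two kcal/mol for 33% of them. The card's estimate for this reaction, made without it, comes to 16.7 kcal/mol. Calculated, the barrier is 16.4 kcal/mol. Among the card's barriers this one lies inside the span that holds eight of ten. The estimate missed by 0.3 kcal/mol, too high; that is smaller than the card's mean error of 3.7 kcal/mol. At the saddle point, C5-C3: between 1.65 Å and 2.11 Å in eight of ten of the card's reactions, 1.91 Å by the card's estimate, 1.68 Å in the calculation; C7-O8: between 2.09 Å and 2.48 Å in eight of ten of the card's reactions, 2.35 Å by the card's estimate, 2.44 Å in the calculation. By how far its bonds have changed, this is a central transition state.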